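What can be read off the structures before any energy is asked for? In the reactant `FC(F)(F)c1c[cH:7][cH:8][cH:6][c:10]1[O:5][CH2:1][CH:3]=[CH2:11]` an allyl group hangs on the ether oxygen O5, which is bonded to the ring carbon C10. One neighbour of C10 carries the trifluoromethyl group; the other neighbour, C6, carries only a hydrogen. The allyl chain runs from the methylene C1 through C3 to the terminal methylene C11.

The product `FC(F)(F)C1=C[CH:7]=[CH:8][C@@H:6]([CH2:11][CH:3]=[CH2:1])[C:10]1=[O:5]` shows what has to happen. C6-C11 forms and O5-C1 breaks. C10-O5 rises to a double bond, and C1-C3 rises to a double bond as well, while C3-C11 drops to a single bond. The allyl group thus ends up attached through its other end, and C6 becomes a carbon with four single bonds. At the saddle point six of the labelled atoms form a ring, in a boat shape.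

How high is this saddle point, and does the answer depend on what kind of energy is quoted and on where the count begins? A convention has to be fixed before any number means anything: unless something else is named, an energy here is an electronic energy at ωB97M-V/def2-TZVP on geometries from B3LYP-D3(BJ)/def2-SVP in the gas phase, and a barrier is counted from the reactant at its lowest located minimum.

Within that convention the calculation finds a barrier of 43.6 kcal/mol in electronic energy above the reactant at its lowest located minimum at ωB97M-V/def2-TZVP//B3LYP-D3(BJ)/def2-SVP in the gas phase.

What does the vibrational ground state do to it? As computed, going from electronic energy to electronic energy with zero-point energy at B3LYP-D3(BJ)/def2-SVP in the gas phase lowers the barrier, counted from the reactant at its lowest located minimum, by 1.9 kcal/mol. With thermal terms added, going from electronic energy to enthalpy at B3LYP-D3(BJ)/def2-SVP in the gas phase lowers the barrier, counted from the reactant at its lowest located minimum, by 2.1 kcal/mol. The step on to free energy comes next: going from electronic energy to free energy (harmonic, 1 atm) at B3LYP-D3(BJ)/def2-SVP in the gas phase lowers the barrier, counted from the reactant at its lowest located minimum, by 1.1 kcal/mol, which leaves a barrier of 42.5 kcal/mol in free energy (harmonic, 1 atm) above the reactant at its lowest located minimum at ωB97M-V/def2-TZVP//B3LYP-D3(BJ)/def2-SVP in the gas phase.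

Is the standard state a further variable for this one-molecule step? The answer is a barrier of 42.5 kcal/mol in free energy (harmonic, 1 M) above the reactant at its lowest located minimum at ωB97M-V/def2-TZVP//B3LYP-D3(BJ)/def2-SVP in the gas phase.

From where else can the count begin? The reactant end of the path is a minimum of its own, and from it the saddle point stands at a barrier of 43.1 kcal/mol in electronic energy above the minimum at the reactant end of the path at ωB97M-V/def2-TZVP//B3LYP-D3(BJ)/def2-SVP in the gas phase.

One doubt remains, about the soft vibrations in the entropy. In the treatment after Grimme, the entropy of every vibration is placed between that of a harmonic oscillator and that of a free rotor, closer to the rotor the softer the vibration is, while zero-point energy and enthalpy stay harmonic. For this rearrangement the treatment yields a barrier of 42.1 kcal/mol in free energy (low modes after Grimme, 1 atm) above the reactant at its lowest located minimum at ωB97M-V/def2-TZVP//B3LYP-D3(BJ)/def2-SVP in the gas phase.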